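Let us start with what you can read off the drawings. The first partner is `C[C:6]#[N+:7][O-:4]`: a methyl group sits on C6, C6 is drawn triply bonded to N7, N7 carries a formal positive charge, and O4 at the end carries the formal negative one. The second partner is `C/[CH:8]=[CH:9]\Cl`: a double bond between C8 and C9, with a methyl group on C8 and a chlorine on C9, both on the same side of the double bond. The product is `C[C:6]1=[N:7][O:4][C@H:9](Cl)[C@@H:8]1C`, a ring of five atoms in which the chlorine-bearing carbon is attached to oxygen and the methyl-bearing carbon to C6.

Which bonds have to change? Two bonds form. C6-C8 is a new bond, and O4-C9 is a new bond as well. In the drawings C6-N7 goes from triple to double, and C8-C9 drops to a single bond. The reacting atoms at the transition state form a ring of five atoms.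

That leaves you with questions the drawings do not answer. How high is the barrier? Where on the path does the transition state lie? Do the two new bonds change together or one after the other?

Two conventions before we walk the path. On energies, what follows is electronic energy at B3LYP-D3(BJ)/def2-SVP in the gas phase wherever nothing else is named, with each barrier counted from the complex of the two partners. On bonding, by bond order is meant the Wiberg bond order in the IAO basis.

Now go to the reactant end and look at the two gaps that must close, carbon to carbon and oxygen to carbon. 3% into the stretch of the path in which the bonds change, the electronic energy at B3LYP-D3(BJ)/def2-SVP in the gas phase stands at 12.5 kcal/mol above the complex of the two partners; C6-C8 is 2.52 Å long (bond order 0.07), O4-C9 is 2.57 Å long (0.06).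

How high does the energy get beyond that? For the top of the path the calculation gives a 19.2 kcal/mol barrier in electronic energy above the complex of the two partners at B3LYP-D3(BJ)/def2-SVP in the gas phase. A single-point energy on the same geometry yields a 21.3 kcal/mol barrier in electronic energy above the complex of the two partners at ωB97M-V/def2-TZVP//B3LYP-D3(BJ)/def2-SVP in the gas phase.

Where does that top lie? In the calculation, the transition state comes at 29% of the stretch of the path in which the bonds change. And what does that say about its character? Judged by how far the bond changes have come, the transition state is early.

Now the sequence of the two new bonds. You can ask of each where it passes the midpoint of its own change. For the carbon-carbon contact, C6-C8 reaches half of its change at 40% of the stretch of the path in which the bonds change. For the oxygen-carbon contact, O4-C9 reaches half of its change at 56% of that stretch. As for the order, along the path O4-C9 lags behind C6-C8. Is there a stop anywhere on the way? The path runs in one stage.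

Finally, go to the product end and look at the same two distances again, now as ring bonds, and at the energy beside them. 96% into the stretch of the path in which the bonds change, the electronic energy at B3LYP-D3(BJ)/def2-SVP in the gas phase stands at 29.2 kcal/mol below the complex of the two partners; C6-C8 is 1.54 Å long (bond order 0.97), O4-C9 is 1.57 Å long (0.88).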